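A: How far can the median barrier of a class stand in for the barrier of one of its members? I want to try that on a single ring closure.

B: Then draw the case, and leave the energies for later.

A: The reactant is `O[c:4]1o[cH:2][c:1](O)[c:8]1O`, the product `O[C@:4]12O[C@H:2]1[C:1](O)=[C:8]2O`. The reactant is one ring of five atoms: the ring oxygen, C4, C8, C1 and C2. C4, C8 and C1 carry a hydroxyl group apiece, and C2 carries a hydrogen.

B: C4 and C2 both sit next to the ring oxygen but are not joined to one another. What happens between them?

A: C4-C2 forms. The ring oxygen stays bonded to both carbons, so a ring of three atoms closes inside the old one, and the product is bicyclic.

B: And the remaining carbon-carbon bonds?

A: As drawn in the product, C4-C8 drops to a single bond and C1-C2 drops to a single bond. C8-C1 rises to a double bond. One bond forms and nothing breaks.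

B: How are the reacting atoms arranged at the saddle point?

A: They form a ring of three atoms there.

B: Now the convention, then the height.

A: In what I quote, energies are given in electronic energy at ωB97M-V/def2-TZVP//B3LYP-D3(BJ)/def2-SVP in the gas phase, unless something else is named, and a barrier is counted from the minimum at the reactant end of the path. For this closure the calculation finds a barrier of 77.6 kcal/mol in electronic energy above the minimum at the reactant end of the path at ωB97M-V/def2-TZVP//B3LYP-D3(BJ)/def2-SVP in the gas phase.

B: Where does the path end?

A: The two ends are separated by a reaction energy of 53.4 kcal/mol in electronic energy between the minima at the two ends of the path at ωB97M-V/def2-TZVP//B3LYP-D3(BJ)/def2-SVP in the gas phase. As for the place of the top along the path, the saddle point is early.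

B: Now the class.

A: I take it up now. What do the members share?

What makes these reactions one class: C4-C2 forms, and C4-C8 and C8-C1 and C1-C2 change their bond order; one reactant molecule; the RGD1 data set, computed anew at B3LYP-D3(BJ)/def2-SVP. Nothing else is shared by rule. The numbers of the class are counted over the 39 reactions of this class from the RGD1 data set that we have computed anew, each with a path of our own that joins its two ends.

B: Where does the middle of those barriers lie?

A: The anchor is a median barrier of the class of 86.2 kcal/mol in electronic energy above the minimum at the reactant end of the path. The spread is marked by a 10th-percentile barrier of the class of 75.5 kcal/mol and a 90th-percentile barrier of the class of 91.3 kcal/mol.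

B: And the energy of reaction across the same set?

A: There the count gives a median reaction energy of the class of 57.2 kcal/mol in electronic energy.

B: That median was counted with our reaction inside. What does the card say once it is taken out?

A: For our closure, the class card's estimate of 86.3 kcal/mol for the barrier in electronic energy above the minimum at the reactant end of the path at ωB97M-V/def2-TZVP//B3LYP-D3(BJ)/def2-SVP in the gas phase, made without this reaction, came out 8.7 kcal/mol too high.

B: How good is this way of estimating when it is tested on the card itself?

A: The test yields a mean absolute error of 5.7 kcal/mol for the card's own estimate of the barrier in electronic energy (the median of the other members), each member left out in turn. On the same test, for 23% of the members the left-out estimate lies within two kcal/mol of the calculated barrier.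

B: The geometry remains. What of the new bond at the top of the path?

A: Among the saddle points counted, the card has a 90th-percentile C4-C2 length of 1.94 Å at the transition states of the class. For our reaction, the class card's estimate of 1.86 Å for C4-C2 at the transition state, made without this reaction, came out 0.05 Å too short.

B: And the optimised saddle point itself?

A: It has C4-C2 at 1.91 Å at the transition state.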